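`COC(=O)[CH:7]=[N+:8]=[N-:4].CC(C)(C)[C:2]#[C:9]C`

What does a methoxycarbonyl group on C7 do to this ring closure, set beside a methyl group on that same carbon? Let us put the two reactions on the board and take our time with them. The methoxycarbonyl member is `COC(=O)[CH:7]=[N+:8]=[N-:4].CC(C)(C)[C:2]#[C:9]C>>COC(=O)[C@H:7]1[N:8]=[N:4][C:2](C(C)(C)C)=[C:9]1C`. The methyl member is `C[CH:7]=[N+:8]=[N-:4].CC(C)(C)[C:2]#[C:9]C>>CC(C)(C)[C:2]1=[C:9](C)[C@@H:7](C)[N:8]=[N:4]1`. Both start from the same alkyne, `CC#CC(C)(C)C`, and they differ at a single position. In `COC(=O)[CH:7]=[N+:8]=[N-:4]` the carbon C7 carries the methoxycarbonyl group, and in `C[CH:7]=[N+:8]=[N-:4]` it carries the methyl group.

Now we read the bonds off the drawing. C7-C9 forms, N4-C2 forms, C2-C9 drops from a triple to a double bond, and C7-N8 drops to a single bond. The atoms C7, N8, N4, C2 and C9 end up in a ring of five atoms. The group we changed stands directly on an atom that gains a bond, and N4 and C2 are each two bonds away from it.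

That leaves us with open questions. How high is the barrier in each member? How far has each new bond come at the transition state? What charge sits on the reacting atoms? Where does each step end?

For the energies that come now, the level is ωB97M-V/def2-TZVP//B3LYP-D3(BJ)/def2-SVP in the gas phase, the energies are given in electronic energy and a barrier is counted from the complex of the two partners, unless something else is named. In the calculation, going from the methyl member to the methoxycarbonyl member raises the barrier in electronic energy above the complex of the two partners at ωB97M-V/def2-TZVP//B3LYP-D3(BJ)/def2-SVP in the gas phase by 5.8 kcal/mol, from 21.1 kcal/mol to 26.9 kcal/mol.

Now we go to the transition state of each member and look at it bond by bond. Bond orders are Wiberg bond orders in the IAO basis and charges are IAO charges, at B3LYP-D3(BJ)/def2-SVP. On where each saddle point stands along the path, the transition state is early in both members.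

The group stands on C7. The next bond to ask about is C7-C9, the new bond at that very carbon. On this bond and on C2, the two members are about the same in the share of its change in bond order that C7-C9 has made and the charge on C2, all at the transition state.

Then we cross the forming ring to N4-C2. How far has it come in each member? N4-C2 has covered 22% of the way to its product bond order at the transition state of the methyl member, and N4-C2 has covered 27% of the way to its product bond order at the transition state of the methoxycarbonyl member. In the methoxycarbonyl member we can now hold the two new bonds against each other, and at the transition state of the methoxycarbonyl member, C7-C9 and N4-C2 are about equally far along.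

Let us step to the end of the path and come back to the charges afterwards. Where does each member land? The reaction energy in electronic energy between the minima at the two ends of the path at ωB97M-V/def2-TZVP//B3LYP-D3(BJ)/def2-SVP in the gas phase for the methyl member, -52.7 kcal/mol, is lower than that for the methoxycarbonyl member, -40.5 kcal/mol.

Back at the transition state, we take the charges atom by atom. We begin on C7, the carbon that bears the group we changed: the charge on C7 at the transition state of the methoxycarbonyl member, -0.18 e, is more negative than that at the transition state of the methyl member, -0.13 e. The new bond from C7 ends on C9, and there the charge on C9 at the transition state of the methoxycarbonyl member, -0.06 e, is more positive than that at the transition state of the methyl member, -0.09 e. Then we come to N4, the terminal nitrogen of the starting molecule: the charge on N4 at the transition state of the methyl member, -0.12 e, is more negative than that at the transition state of the methoxycarbonyl member, -0.07 e.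

Does the charge on N4 go along with the barrier in this pair?

In this pair the lower barrier in electronic energy above the complex of the two partners at ωB97M-V/def2-TZVP//B3LYP-D3(BJ)/def2-SVP in the gas phase goes with the more negative charge on N4 at the transition state.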